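The bonds to be made and broken in `CCOC(=O)[C:8]#[N+:3][S-:5].CC(C)(C)[C:4]#[CH:6]>>CCOC(=O)[c:8]1[n:3][s:5][cH:6][c:4]1C(C)(C)C` can be read from the labels. C8-C4 and S5-C6 are the two bonds that form. No bond breaks as drawn: C8-N3 and C4-C6, each a triple bond on the left, stand as ring bonds on the right.

One reactant, `CCOC(=O)[C:8]#[N+:3][S-:5]`, carries an ethyl ester group on C8, and its chain runs from C8 through N3 to S5. N3 bears a formal positive charge and S5 a formal negative one. The other reactant, `[CH:6]#[C:4]C(C)(C)C`, is a terminal alkyne: C4 bears the tert-butyl group and C6 bears the hydrogen.

The two ends of the chain, C8 and S5, are the atoms that take up the new bonds. C8 pairs with C4, the carbon bearing the tert-butyl group, and S5 pairs with the terminal carbon C6. The ester group and the tert-butyl group thus end up on neighbouring ring carbons, C8 and C4, and the hydrogen on C6 stands next to sulfur.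

The product, `CCOC(=O)[c:8]1[n:3][s:5][cH:6][c:4]1C(C)(C)C`, is a five-membered ring that runs C8, N3, S5, C6, C4 and back to C8. The nitrogen-sulfur bond of the chain is present on both sides, and the formal charges on N3 and S5 are gone in the product. C8 keeps its ester group, C4 its tert-butyl group and C6 its hydrogen, so no substituent moves in this step.

No structure was relaxed in a solvent: each number there rests on single points at the gas-phase geometries and is set against the gas phase; energies are electronic, at B3LYP-D3(BJ)/def2-SVP, the barrier counted from the complex of the two partners; 0.5 kcal/mol or less counts as about the same. For this step the calculation finds a barrier of 15.3 kcal/mol in the gas phase. In acetonitrile the conductor-like model raises the barrier by 0.8 kcal/mol and SMD raises it by 1.4 kcal/mol. In toluene the conductor-like model raises the barrier by 0.5 kcal/mol and SMD raises it by 1.0 kcal/mol: the first counts as about the same as in the gas phase. Between the two solvents in the conductor-like model the barrier differs by 0.3 kcal/mol, which counts as about the same. Charges are IAO charges. The labelled atoms are C8, N3 and S5 of the chain and C4 and C6 of the alkyne, and at them C8-C4 and S5-C6 form while C8-N3 and C4-C6 go from triple bonds as drawn to ring bonds. Signs aside, the labelled atoms bear 0.14 e more charge at the transition state than at the reactant end of the path. In every 100 steps computed alike whose labelled atoms bear over 0.10 e more charge, signs aside, at the transition state, acetonitrile in the conductor-like model lowers the barrier in 64, raises it in 15 and leaves it about the same in 21: this step belongs to the 15 with the higher barrier; in SMD acetonitrile raises this step's barrier.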